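Question: how high is the barrier for the transfer of an oxygen atom from `C[C:6](=[O:10])[O:2][OH:9]` to the vinyl group of `[CH2:8]=[CH:1]c1ccoc1`, and on what does the quoted value depend?

Read the structures as drawn. C1 carries a furan ring and is doubly bonded to the methylene end C8. In the peracid, O9 bears H9 and is joined to O2, which sits on the acyl carbon C6 next to the carbonyl oxygen O10. The whole step is `c1cc([CH:1]=[CH2:8])co1.C[C:6](=[O:10])[O:2][OH:9]>>c1cc([C@H:1]2[CH2:8][O:9]2)co1.C[C:6]([OH:10])=[O:2]`. C8-O9 forms and C1-O9 forms, so a three-membered ring closes. O9-O2 breaks, O9-H9 breaks, and H9-O10 forms, which leaves `CC(=O)O` beside `c1cc([C@H]2CO2)co1`.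

The forecaster reasoned that the furan ring would push electron density into the double bond and make it a better nucleophile toward the peroxide oxygen. It reasoned that barriers of this kind should go down with such density, but it thought the effect of this ring would be limited. The forecaster expected no further help from the plain acetyl group of the peracid. For the reaction energy, the forecaster argued that a weak oxygen-oxygen bond would be traded for two strong carbon-oxygen bonds. It expected the small ring and the lost conjugation to take back only a part of that.

Now the convention: barriers are counted from the separated molecules; unless something else is named they are given in electronic energy, in the gas phase, at ωB97M-V/def2-TZVP//B3LYP-D3(BJ)/def2-SVP. For this saddle point the calculation finds a 24.4 kcal/mol barrier in electronic energy above the separated molecules at ωB97M-V/def2-TZVP//B3LYP-D3(BJ)/def2-SVP in the gas phase. The blind forecast of 13.5 kcal/mol for the barrier in electronic energy above the separated molecules at ωB97M-V/def2-TZVP//B3LYP-D3(BJ)/def2-SVP in the gas phase was 10.9 kcal/mol too low. Across the step, the two sides are separated by a reaction energy of -47.0 kcal/mol in electronic energy between the separate, relaxed molecules of the two sides at ωB97M-V/def2-TZVP//B3LYP-D3(BJ)/def2-SVP in the gas phase. On this energy, the blind forecast of -51.0 kcal/mol for the reaction energy in electronic energy between the separate, relaxed molecules of the two sides at ωB97M-V/def2-TZVP//B3LYP-D3(BJ)/def2-SVP in the gas phase was 4.0 kcal/mol too low.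

Next, the starting point of the count. The two partners can form a complex, and from there the same saddle point means a 29.9 kcal/mol barrier in electronic energy above the complex of the two partners at ωB97M-V/def2-TZVP//B3LYP-D3(BJ)/def2-SVP in the gas phase. At the level of the geometry itself, counted from the complex of the two partners the barrier in electronic energy at B3LYP-D3(BJ)/def2-SVP in the gas phase is 7.9 kcal/mol higher than counted from the separated molecules. One caution: in a basis of this size each partner borrows the other's basis functions once the two are close, which lowers the complex and the transition state by a few kcal/mol against the separated molecules (basis-set superposition).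

Finally, the level of theory. On the geometries optimised at B3LYP-D3(BJ)/def2-SVP, the saddle point's and those of the minima on both sides, the barrier in electronic energy above the separated molecules in the gas phase comes to 11.9 kcal/mol at B3LYP-D3(BJ)/def2-SVP, 9.8 kcal/mol at B3LYP-D3(BJ)/6-31G(d), 16.6 kcal/mol at PBE0-D3(BJ)/def2-TZVP, 23.5 kcal/mol at ωB97X-D/def2-TZVP and 24.4 kcal/mol at ωB97M-V/def2-TZVP. Against the geometry's own level, in electronic energy in the gas phase, the change from B3LYP-D3(BJ)/def2-SVP to B3LYP-D3(BJ)/6-31G(d)//B3LYP-D3(BJ)/def2-SVP lowers the barrier, counted from the separated molecules, by 2.1 kcal/mol. With another functional, in electronic energy in the gas phase, the change from B3LYP-D3(BJ)/def2-SVP to PBE0-D3(BJ)/def2-TZVP//B3LYP-D3(BJ)/def2-SVP raises the barrier, counted from the separated molecules, by 4.7 kcal/mol. For the range-separated one, in electronic energy in the gas phase, the change from B3LYP-D3(BJ)/def2-SVP to ωB97X-D/def2-TZVP//B3LYP-D3(BJ)/def2-SVP raises the barrier, counted from the separated molecules, by 11.6 kcal/mol.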